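`C[CH:1]=[N+:3]=[N-:2].CSC1=CC(=O)[CH:4]=[CH:9]C1=O`

Look at the ring of five atoms in which the bonds change: C1, N3, N2, C4 and C9. The reaction as drawn is `C[CH:1]=[N+:3]=[N-:2].CSC1=CC(=O)[CH:4]=[CH:9]C1=O>>CSC1=CC(=O)[C@@H:4]2[N:2]=[N:3][C@H:1](C)[C@@H:9]2C1=O`. The step drawn here, read from left to right, is a 1,3-dipolar cycloaddition of a diazo compound to an alkene. Partner A is `C[CH:1]=[N+:3]=[N-:2]`, which bears C1, N2 and N3, and partner B is `CSC1=CC(=O)[CH:4]=[CH:9]C1=O`, which bears C4 and C9.

Read the drawing with me. C1 bears a methyl group and one hydrogen, and it is bonded to N3, which is bonded to the end nitrogen N2. C4 and C9 are joined by a double bond in a six-membered ring, and each of them stands next to a carbonyl carbon. A methylthio group sits on the other double bond of that ring. Two bonds form: C1-C9 and N2-C4. C9-C4 drops to a single bond. C1-N3 drops to a single bond as well.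

You now have three questions. How far apart are the reacting atoms at the transition state? How far have the bonds come? Which partner hands over electrons?

Take the distances. The optimised structure has 2.20 Å for C1-C9 and 2.24 Å for N2-C4 at the transition state. Compare C1-C9 at 1.57 Å at the product end of the path and N2-C4 at 1.51 Å.

How far have the bonds come? Bond orders are Wiberg bond orders in the IAO basis and charges are IAO charges, at B3LYP-D3(BJ)/def2-SVP. In the calculation, the saddle point carries C1-C9 with a bond order of 0.37 at the transition state and N2-C4 with a bond order of 0.31. The bonds already present show C1-N3 with a bond order of 1.25, C9-C4 with a bond order of 1.43 and N3-N2 with a bond order of 2.28. On average the two forming bonds stand at 35% of their change in bond order, and this is an early transition state. How many stages does the path have? The path runs in one stage, with a synchronicity of 0.90 at the transition state.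

Which partner hands over electrons? Partner A has given up 0.22 e of charge at the transition state, and partner B has taken up 0.22 e of charge at the transition state. Now you need energies. What follows is electronic energy at ωB97M-V/def2-TZVP on geometries from B3LYP-D3(BJ)/def2-SVP in the gas phase, with each barrier counted from the separated molecules, wherever nothing else is named. Which pair of frontier orbitals lies closer? The gap from the HOMO of partner B to the LUMO of partner A at B3LYP-D3(BJ)/def2-SVP, 5.5 eV, is larger than the gap from the HOMO of partner A to the LUMO of partner B at B3LYP-D3(BJ)/def2-SVP, 2.2 eV.

What does it cost to bend each partner into shape? The electronic distortion energy of partner B at B3LYP-D3(BJ)/def2-SVP in the gas phase, 7.7 kcal/mol, is smaller than that of partner A, 19.0 kcal/mol. Against that cost stands an electronic interaction energy of -25.2 kcal/mol between the two distorted partners at the transition state at B3LYP-D3(BJ)/def2-SVP in the gas phase.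

How high is the barrier? The calculation gives a barrier of 5.0 kcal/mol above the separated molecules, in electronic energy at ωB97M-V/def2-TZVP//B3LYP-D3(BJ)/def2-SVP in the gas phase. And where does the step end? It ends with a reaction energy that comes to -34.7 kcal/mol between the separate, relaxed molecules of the two sides, in electronic energy at ωB97M-V/def2-TZVP//B3LYP-D3(BJ)/def2-SVP in the gas phase.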